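A: Here is the step: `c1cc(ccc1Cn1c(n[c:7]([Cl:1])c1CC(=O)OC)CCCC)[N+](=O)[O-].Fc1cc[c:3]([O-:8])cc1>>n1(c([c:7](nc1CCCC)[O:8][c:3]1ccc(cc1)F)CC(OC)=O)Cc1ccc(cc1)[N+]([O-])=O.[Cl-:1]`. On the left, C7 carries Cl1 and belongs to a five-membered ring with two nitrogens. One ring neighbour of C7 is a nitrogen. The other is a carbon bearing a methylene that links the ring to the methyl ester group. Next to that carbon, the second ring nitrogen carries a benzyl group with a nitro group on the opposite carbon of its benzene ring, and a butyl chain stands on the carbon between the two nitrogens. In the 4-fluorophenoxide, O8 bears the negative charge and sits on C3, with fluorine on the opposite ring carbon.

B: Which bonds differ between the two sides?

A: C7-O8 forms and C7-Cl1 breaks, which frees chloride.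

A: What happens here is an attack of an anionic nucleophile on a halogen-bearing aromatic carbon.

B: So how high is the barrier, and is it one number or several?

A: For the energies, values are gas-phase electronic energy, counted from the separate molecules, unless said otherwise. OrbMol v2 (a neural network potential) yielded both geometries and energies. The saddle point then lies at a 12.9 kcal/mol barrier above the isolated molecules, in electronic energy. The path was traced from a single starting conformer.

B: That is the bare electronic figure. What happens when we move on to free energy?

A: Free energy (298 K and 1 atm, Grimme's treatment of low modes) instead of electronic energy lifts the barrier from the separate molecules by 14.2 kcal/mol. The calculation places the saddle point at a 27.1 kcal/mol barrier above the separate molecules, in free energy.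

B: What does that treatment of low modes do?

A: Each vibration's entropy lies between that of a harmonic oscillator and that of a free rotor, and the softer the vibration, the closer to the rotor, while zero-point energy and enthalpy stay harmonic.

B: Now the zero. From where else can two partners be counted?

A: From the pair held in contact. Counting from the two partners' complex instead of the isolated molecules puts 25.8 kcal/mol on the electronic barrier. That count gives a 38.7 kcal/mol barrier above the two partners' complex, in electronic energy. Its free-energy counterpart is a 38.0 kcal/mol barrier above the partners' complex, in free energy.

B: And what lies on the product side?

A: The step has a reaction energy of -24.1 kcal/mol between the two end minima, where the products remain together as one complex (a count from the complex of the reactants, not from the separated molecules), in electronic energy. The potential imitates ωB97M-V/def2-TZVPD. The energy of the saddle point was lowered by three tenths of a kcal/mol, to match DFT on steps of this kind.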